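Good morning, everyone; take a pencil and sketch along with me. Begin at the reactant end of the path, with the anion `CC(=O)c1ccc[c:2]([C:6](=[O:3])[N-:1][Br:5])c1` and every bond as drawn. Find the ring carbon C2 on your sketch. It carries C6, and C6 carries the carbonyl oxygen O3 and the nitrogen N1. N1 bears the formal negative charge and also Br5, so the nitrogen has two neighbours, C6 and Br5. The ring has six carbon atoms and one further substituent, an acetyl group, whose atoms carry no labels.

Now write the whole change across the board: `CC(=O)c1ccc[c:2]([C:6](=[O:3])[N-:1][Br:5])c1>>CC(=O)c1ccc[c:2]([N:1]=[C:6]=[O:3])c1.[Br-:5]`. The step drawn here, read from left to right, is a Hofmann rearrangement of an N-haloamide anion to an isocyanate and a halide ion.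

Compare the two sides atom by atom, as you would with any drawing. C2-N1 forms, the new bond on the ring carbon. C2-C6 breaks, and C6 stays with N1 and O3. N1-Br5 breaks, and Br5 leaves as `[Br-]`. C6-N1 rises to a double bond, and you arrive at `CC(=O)c1ccc[c:2]([N:1]=[C:6]=[O:3])c1`. In the drawing, O3 is double-bonded to C6 on both sides.

You need two conventions for everything that comes next. The level is B3LYP-D3(BJ)/ma-def2-SVP (with p functions on hydrogen) in a conductor-like polarizable continuum model of water and the energies are given in electronic energy, unless something else is named; a barrier is counted from the minimum at the reactant end of the path; the geometries were optimised in that medium too. Also, by bond order is meant the Wiberg bond order in the IAO basis.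

Now watch N1 and C2, the two atoms of the new bond, along with C6 and Br5. 3% into the stretch of the path in which the bonds change, the electronic energy at B3LYP-D3(BJ)/ma-def2-SVP (with p functions on hydrogen) in a conductor-like polarizable continuum model of water stands at 4.5 kcal/mol above the minimum at the reactant end of the path; C2-N1 is 2.31 Å long (bond order 0.04), C2-C6 is 1.55 Å long (0.89), N1-Br5 is 2.06 Å long (0.87).

Where, then, does the transition state lie? The transition state lies at 42% of the stretch of the path in which the bonds change.

And how high does it stand? The calculation finds a barrier of 16.1 kcal/mol in electronic energy above the minimum at the reactant end of the path at B3LYP-D3(BJ)/ma-def2-SVP (with p functions on hydrogen) in a conductor-like polarizable continuum model of water. Beside that stands a barrier of 20.1 kcal/mol in electronic energy above the minimum at the reactant end of the path at ωB97M-V/def2-TZVP//B3LYP-D3(BJ)/ma-def2-SVP (with p functions on hydrogen) in a conductor-like polarizable continuum model of water.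

How advanced is that transition state, counted by bond order? The three forming and breaking bonds have made 43% of their change in bond order at the transition state, on average: by that measure (under 40% early, over 60% late) it is central; where it lies on the way, in per cent of the stretch, is another measure.

Now for the question you have all been waiting to ask: do N1-Br5, C2-N1 and C2-C6 change together, or one after the other? Along the path N1-Br5 changes before C2-N1, and along the path N1-Br5 changes before C2-C6. Along the path the bonds change in one stage.

At which point of the stretch does each of the three reach its midpoint? N1-Br5 is half changed at 36% of the stretch of the path in which the bonds change; C2-N1 is half changed at 52% of that stretch; C2-C6 is half changed at 53% of that stretch.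

Return to your sketch and look once more at C2, N1, C6 and Br5. 98% into the stretch of the path in which the bonds change, the electronic energy at B3LYP-D3(BJ)/ma-def2-SVP (with p functions on hydrogen) in a conductor-like polarizable continuum model of water stands at 24.7 kcal/mol below the minimum at the reactant end of the path; C2-N1 is 1.43 Å long (bond order 0.95), C2-C6 is 2.14 Å long (0.05), N1-Br5 is 3.07 Å long (0.01). The point at 98% of that stretch is not the path's end: its energy stands 18.7 kcal/mol above the minimum at the product end of the path. The calculation gives a -43.4 kcal/mol reaction energy in electronic energy between the minima at the two ends of the path at B3LYP-D3(BJ)/ma-def2-SVP (with p functions on hydrogen) in a conductor-like polarizable continuum model of water.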